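Let us walk through one step together, and keep your eye on the labels: `Clc1cccc([CH2:6][CH2:5][O:1][CH:8]=[O:9])c1>>[OH:9][CH:8]=[O:1].Clc1cccc([CH:6]=[CH2:5])c1`. The step drawn here, read from left to right, is an ester pyrolysis (syn elimination of an acid from a carboxylic or carbonic ester).

What comes to mind when you see only these structures? The forecaster thought of one cyclic step. It reasoned that the carbonyl oxygen O9 would pull H6 away from the benzylic carbon C6 and that C5-O1 would stretch and break in that same event.

Before we go on with that reasoning, read the drawing with me. C5 carries the ester oxygen O1, O1 is joined to C8, and C8 bears the carbonyl oxygen O9. C6 stands next to C5 and bears H6 and the aryl ring, whose chlorine sits meta to the side chain. Which bonds must change? H6-O9 forms, H6-C6 breaks and C5-O1 breaks. C6-C5 rises to a double bond, O1-C8 rises to a double bond and C8-O9 drops to a single bond. You are left with formic acid and a chlorinated styrene. At the transition state the reacting atoms form a ring of six atoms: H6, C6, C5, O1, C8 and O9.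

How high should the climb be? The forecaster reasoned that the new double bond between C6 and C5 would be conjugated with the ring. That conjugation should stabilise the transition state and bring the barrier below that of a plain alkyl formate. And the chlorine? The forecaster thought that it would make H6 slightly more acidic and so help the transfer. It also reasoned that the chlorine would disfavour positive charge at C5. The forecaster concluded that these two influences would roughly cancel and that the conjugation would carry the day.

What about the lengths? The forecaster expected C5-O1 to be clearly stretched at the transition state. It expected H6 to stand roughly midway in its transfer. And the overall look? The forecaster judged the transition state to be central, since the forming double bond should be only partly developed and the acid should still be incomplete.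

Now open the calculation. Energies are given in electronic energy at ωB97M-V/def2-TZVP//B3LYP-D3(BJ)/def2-SVP in the gas phase, unless something else is named, and a barrier is counted from the minimum at the reactant end of the path. How high is the climb, then? The calculation gives a barrier in electronic energy above the minimum at the reactant end of the path at ωB97M-V/def2-TZVP//B3LYP-D3(BJ)/def2-SVP in the gas phase that comes to 48.9 kcal/mol. The blind forecast of 44.0 kcal/mol for the barrier in electronic energy above the minimum at the reactant end of the path at ωB97M-V/def2-TZVP//B3LYP-D3(BJ)/def2-SVP in the gas phase came out 4.9 kcal/mol too low. The step as a whole comes with a 9.1 kcal/mol reaction energy in electronic energy between the minima at the two ends of the path at ωB97M-V/def2-TZVP//B3LYP-D3(BJ)/def2-SVP in the gas phase.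

Turn now to the geometry of the saddle point. Begin with the bond that gives up the hydrogen: the path opens with H6-C6 at 1.10 Å at the reactant end of the path and arrives at H6-C6 at 1.37 Å at the transition state. The forecast of 1.36 Å for H6-C6 came out 0.01 Å too short, which counts as a hit. Where does the hydrogen go? The new bond stands at H6-O9 at 1.26 Å, and you can hold that against H6-O9 at 0.98 Å at the product end of the path. What of the bond between C5 and O1? It goes from C5-O1 at 1.44 Å at the reactant end of the path to C5-O1 at 1.92 Å at the transition state. The forecast of 2.02 Å for C5-O1 came out 0.10 Å too long, which counts as a hit. The optimised structure also has an angle H6-C6-C5-O1 of 19° at the transition state.

Now for bond orders and charges, where charges are IAO charges and bond orders are Wiberg bond orders in the IAO basis, at B3LYP-D3(BJ)/def2-SVP. Look at the oxygens. The ester oxygen starts from a charge of -0.34 e on O1 at the reactant end of the path and arrives at a charge of -0.42 e on O1 at the transition state. The carbonyl oxygen goes from a charge of -0.43 e on O9 at the reactant end of the path to a charge of -0.44 e on O9 at the transition state.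

What do the bonds look like at the saddle point? You find H6-O9 with a bond order of 0.40, H6-C6 with a bond order of 0.41 and C5-O1 with a bond order of 0.43. The bond order of H6-C6 at the transition state, 0.41, and that of C5-O1, 0.43, are about the same. Round the rest of the ring you meet C6-C5 with a bond order of 1.32 at the transition state, O1-C8 with a bond order of 1.48 and C8-O9 with a bond order of 1.45.

How far has each bond travelled? H6-O9 has covered 51% of the way to its product bond order. H6-C6 has covered 57% of the way to its product bond order. C5-O1 has covered 53% of the way to its product bond order. C5-O1 and H6-O9 are about equally far along at the transition state. The three forming and breaking bonds have made 54% of their change in bond order on average at the transition state, and the step has a synchronicity of 0.97 at the transition state. On the look of the saddle point, the blind forecast that the transition state would be central holds: this is a central transition state.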